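`C[C@@H:7](c1ccc([N+](=O)[O-])cc1)[CH2:4][O:6][CH:3]=[O:5]>>C[C:7](c1ccc([N+](=O)[O-])cc1)=[CH2:4].[O:6]=[CH:3][OH:5]`

`C[C@@H:7](C1CC1)[CH2:4][O:6][CH:3]=[O:5]>>C[C:7](C1CC1)=[CH2:4].[O:6]=[CH:3][OH:5]`

The two reactions shown share their class: either one, taken from left to right as drawn, is an ester pyrolysis (syn elimination of an acid from a carboxylic or carbonic ester).

One group separates these two reactions: a 4-nitrophenyl ring on C7 in the 4-nitrophenyl member, a cyclopropyl ring on C7 in the cyclopropyl member. The left-hand side of each member is one molecule, a formate ester. Its C7 carries a methyl group, the changed group and H7, and is joined to the methylene carbon C4. C4 is tied through O6 to the formyl carbon C3, which bears the carbonyl oxygen O5. The right-hand side of each member is two molecules: an alkene with C4 as its methylene end, and formic acid. The bonds change alike in both members. H7-C7 breaks and C4-O6 breaks. H7-O5 forms, and O5 is the hydroxyl oxygen of the acid. C7-C4 rises to a double bond. O6-C3 rises to a double bond, and C3-O5 drops to a single bond. On the left-hand side the changed group stands directly on C7, the atom that holds H7 and is bonded to C4. On the right-hand side it stands on that same atom, now one end of the new double bond. In the 4-nitrophenyl member the nitro group lies further off, on the ring carbon opposite the one bonded to C7.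

What is compared throughout is the reaction energy at B3LYP-D3(BJ)/def2-SVP in the gas phase; for both members the reaction energy is taken between the separate, relaxed molecules of the two sides, right-hand side less left-hand side; the same structures, optimised at B3LYP-D3(BJ)/def2-SVP, are used for both kinds of energy, and the harmonic frequencies come from that level; two reaction energies within 1.0 kcal/mol of each other are too close to call; otherwise the more negative one is named as the lower; in the free energies the temperature is 298.15 K and each molecule is an ideal gas at 1 atm; where one molecule becomes two, vibration is traded for the free motion of a further molecule, and the entropy so gained puts the reaction energy in free energy below the electronic one. The 4-nitrophenyl member's reaction energy in electronic energy amounts to 16.4 kcal/mol, the cyclopropyl member's to 18.7 kcal/mol: the 4-nitrophenyl member is lower in reaction energy by 2.3 kcal/mol. For the reaction energy in free energy the calculation returns 2.0 kcal/mol for the 4-nitrophenyl member and 3.5 kcal/mol for the cyclopropyl member; the two differ by 1.5 kcal/mol, with the 4-nitrophenyl member the lower. The difference, the cyclopropyl member's reaction energy less the 4-nitrophenyl member's, is itself a reaction energy: that of a formal exchange, the cyclopropyl member's reaction run forwards and the 4-nitrophenyl member's run backwards. The step from electronic energy to free energy changes the reaction energy of the 4-nitrophenyl member by -14.4 kcal/mol and that of the cyclopropyl member by -15.2 kcal/mol; that takes the difference from +2.3 kcal/mol to +1.5 kcal/mol: a change of 0.8 kcal/mol. From 220 reactions of this class 204 pairs were formed and counted: by size, reaction energies shift by 14.7 kcal/mol in the median and differences change by 0.6 kcal/mol; eight in ten differences change by no more than 1.1 kcal/mol; a lower member can be named in electronic energy in 128 pairs: in free energy the same member is lower in 111, the other in none, and the call is too close in 17; this pair was itself counted for the class. For a pair of the class that was not counted, take the difference as it stands in electronic energy and use that value in free energy: eight pairs out of ten stay within 1.1 kcal/mol; in 111 of the 128 ranked pairs the lower member stays the same; for a single reaction energy the median shift is 14.7 kcal/mol: at least twice a difference's 0.6 kcal/mol; what is measured is the change of the kind of energy, not the error of the harmonic treatment. The rule, applied to this pair, misses by 0.8 kcal/mol, within the 1.1 kcal/mol allowed; and the 4-nitrophenyl member keeps the lower reaction energy from electronic energy to free energy.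

How often such an estimate holds was counted on some computed cases of the class; for further cases it may hold less often.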